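A: Start with the drawing, `C=N/[C:2](=[NH+:5]/[NH-:8])[CH2:6][NH2:7]`. C2 carries three things: a methylene imine nitrogen, the methylene C6 with its amino nitrogen N7, and a double bond to N5. N5 is drawn with a positive charge and one hydrogen. Its neighbour N8 is terminal, has one hydrogen and is drawn with a negative charge.

B: And the product?

A: `C=N[C:2]([NH:5][NH:8][NH2:7])=[CH2:6]`. The amino group has moved. N7-C6 breaks and N8-N7 forms, so the product holds a chain of three nitrogens, N5, N8 and N7, hanging from C2. C2-N5 drops to a single bond, C2-C6 rises to a double bond, and C6 ends as a terminal methylene. The formal charges on N5 and N8 are gone in the drawing.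

B: So the amino group travels from C6 to N8 in the same step, with C2 and N5 lying between the two ends. The imine arm on C2 is drawn unchanged on both sides?

A: Yes, it stays as it is. Nothing else in the drawing is touched.

B: Then my questions. How high is the saddle point for this shift of the amino group? How does the number differ when other levels are applied to the same structures? And where do the geometries come from?

A: The saddle point and the minima on both sides were optimised at B3LYP-D3(BJ)/def2-SVP; every other level is a single point on those structures. For the convention, energies are given in electronic energy at B3LYP-D3(BJ)/def2-SVP in the gas phase, unless something else is named, and a barrier is counted from the minimum at the reactant end of the path.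

B: Fine. The barriers, then, one level after another.

A: For the amino shift, the barrier in electronic energy above the minimum at the reactant end of the path in the gas phase, always with the saddle point and the minima on both sides as optimised at B3LYP-D3(BJ)/def2-SVP, comes to 60.6 kcal/mol at B3LYP-D3(BJ)/def2-SVP, 61.3 kcal/mol at B3LYP/def2-SVP, 57.2 kcal/mol at M06-2X/def2-TZVP and 55.6 kcal/mol at ωB97M-V/def2-TZVP.

B: And the reaction energies, kept apart from the barriers?

A: At the geometry's own level the step comes with a 10.3 kcal/mol reaction energy in electronic energy between the minima at the two ends of the path at B3LYP-D3(BJ)/def2-SVP in the gas phase. The next level yields a 10.3 kcal/mol reaction energy in electronic energy between the minima at the two ends of the path at B3LYP/def2-SVP//B3LYP-D3(BJ)/def2-SVP in the gas phase. Then there is a 4.0 kcal/mol reaction energy in electronic energy between the minima at the two ends of the path at M06-2X/def2-TZVP//B3LYP-D3(BJ)/def2-SVP in the gas phase. The remaining one has a 2.7 kcal/mol reaction energy in electronic energy between the minima at the two ends of the path at ωB97M-V/def2-TZVP//B3LYP-D3(BJ)/def2-SVP in the gas phase.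

B: Now the shifts of the barrier against the geometry's own level, in the same order.

A: To begin, set against B3LYP-D3(BJ)/def2-SVP, B3LYP/def2-SVP//B3LYP-D3(BJ)/def2-SVP moves the barrier, counted from the minimum at the reactant end of the path, by 0.7 kcal/mol, which counts as about the same, both in electronic energy in the gas phase.

B: And the two levels with the other basis set?

A: Set against B3LYP-D3(BJ)/def2-SVP, M06-2X/def2-TZVP//B3LYP-D3(BJ)/def2-SVP lowers the barrier, counted from the minimum at the reactant end of the path, by 3.4 kcal/mol, both in electronic energy in the gas phase. Finally, set against B3LYP-D3(BJ)/def2-SVP, ωB97M-V/def2-TZVP//B3LYP-D3(BJ)/def2-SVP lowers the barrier, counted from the minimum at the reactant end of the path, by 5.0 kcal/mol, both in electronic energy in the gas phase.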